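`CC[N:4]=[N+:3]=[N-:5].COC(=O)[C:2]#[N:8]`

Two new bonds have to be made, N4-C2 and N5-N8, and none has to be broken outright: `CC[N:4]=[N+:3]=[N-:5].COC(=O)[C:2]#[N:8]>>CC[n:4]1[n:3][n:5][n:8][c:2]1C(=O)OC`. We keep the ethyl group on N4 and the ester group on C2 throughout. On the left C2-N8 is drawn as a triple bond, and N3 and N5 are already joined, so the three nitrogens of one partner and the carbon and nitrogen of the other end up in a single ring. The product `CCn1nnnc1C(=O)OC` carries a five-membered ring. As drawn, from left to right, this step is a 1,3-dipolar cycloaddition of an organic azide to a nitrile.

Now we want one number for the height of this step, and we meet several for the same saddle point. Which kind of energy do we quote? From which zero do we count? Barriers are counted from the separated molecules; unless something else is named they are given in electronic energy, in the gas phase, at ωB97M-V/def2-TZVP//B3LYP-D3(BJ)/def2-SVP. The calculation places the saddle point at a barrier of 19.2 kcal/mol in electronic energy above the separated molecules at ωB97M-V/def2-TZVP//B3LYP-D3(BJ)/def2-SVP in the gas phase.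

Let us walk along the kinds of energy, one at a time. With zero-point energy included, we have a barrier of 20.1 kcal/mol in electronic energy with zero-point energy above the separated molecules at ωB97M-V/def2-TZVP//B3LYP-D3(BJ)/def2-SVP in the gas phase. The enthalpy of activation is the heat taken up at constant pressure in going from the reactants to the transition state. For that quantity the calculation has a barrier of 19.6 kcal/mol in enthalpy above the separated molecules at ωB97M-V/def2-TZVP//B3LYP-D3(BJ)/def2-SVP in the gas phase. Harmonic free energy brings us to a barrier of 32.3 kcal/mol in free energy (harmonic, 1 atm) above the separated molecules at ωB97M-V/def2-TZVP//B3LYP-D3(BJ)/def2-SVP in the gas phase. Treating the low modes after Grimme, we write a barrier of 33.3 kcal/mol in free energy (low modes after Grimme, 1 atm) above the separated molecules at ωB97M-V/def2-TZVP//B3LYP-D3(BJ)/def2-SVP in the gas phase. Then comes the standard state. With the harmonic treatment we have a barrier of 30.4 kcal/mol in free energy (harmonic, 1 M) above the separated molecules at ωB97M-V/def2-TZVP//B3LYP-D3(BJ)/def2-SVP in the gas phase. With the low modes after Grimme we have a barrier of 31.4 kcal/mol in free energy (low modes after Grimme, 1 M) above the separated molecules at ωB97M-V/def2-TZVP//B3LYP-D3(BJ)/def2-SVP in the gas phase.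

From where do we count? Every barrier up to now starts from the separated molecules. The two partners also meet in a complex at the reactant end of the path, and that gives us a second zero. How far apart do the two zeros lie? Counted from the complex of the two partners the barrier in electronic energy at B3LYP-D3(BJ)/def2-SVP in the gas phase is 8.1 kcal/mol higher than counted from the separated molecules. One caution: in a basis of this size each partner borrows the other's basis functions once the two are close, which lowers the complex and the transition state by a few kcal/mol against the separated molecules (basis-set superposition). Now we return to the saddle point and take the complex as our zero. The calculation arrives at a barrier of 25.4 kcal/mol in electronic energy above the complex of the two partners at ωB97M-V/def2-TZVP//B3LYP-D3(BJ)/def2-SVP in the gas phase. In harmonic free energy we have a barrier of 27.9 kcal/mol in free energy (harmonic, 1 atm) above the complex of the two partners at ωB97M-V/def2-TZVP//B3LYP-D3(BJ)/def2-SVP in the gas phase.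

Where does the step lead? We write down a reaction energy in electronic energy between the minima at the two ends of the path at B3LYP-D3(BJ)/def2-SVP in the gas phase that comes to -32.4 kcal/mol. We also write down a reaction energy in electronic energy between the minima at the two ends of the path at ωB97M-V/def2-TZVP//B3LYP-D3(BJ)/def2-SVP in the gas phase that comes to -35.7 kcal/mol.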